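The bonds that have to be made and broken are read from the reaction as drawn, `CC(=O)[N-:2][N+:6](C)=[CH2:7].COC[CH:3]=[CH2:8]>>COC[C@H:3]1[N:2](C(C)=O)[N:6](C)[CH2:7][CH2:8]1`. The step drawn here, read from left to right, is a 1,3-dipolar cycloaddition of an azomethine imine to an alkene. On the left stand two molecules. The azomethine imine `[CH2:7]=[N+:6](C)[N-:2]C(C)=O` is built on the chain C7, N6, N2: C7 is a methylene end joined by a double bond to N6, which bears the formal positive charge and a methyl group, while N2 bears the formal negative charge and an acetyl group. The alkene `[CH2:8]=[CH:3]COC` has its double bond between C3 and C8; C8 is a methylene end, and C3 carries a methoxymethyl group. On the right stands one molecule, `COC[C@@H:3]1[CH2:8][CH2:7][N:6](C)[N:2]1C(C)=O`, which holds a five-membered ring with two neighbouring nitrogen atoms. C7-C8 is a new bond, and it links the two methylene ends. N2-C3 is the second new bond, and it joins the acetylated nitrogen to the carbon bearing the methoxymethyl group. C7-N6 drops to a single bond, and C8-C3 drops to a single bond. No bond is lost outright, and no atom leaves. Both formal charges are gone on the right, where N2 and N6 are neutral. C3 is a stereocentre in the product as drawn. For both reaction energies the reactant side's energy is taken off the product side's: a difference between the separate, relaxed molecules of the two sides; geometries, harmonic frequencies and energies are all computed at B3LYP-D3(BJ)/def2-SVP in the gas phase; throughout this class two molecules become one; 298.15 K, every species an ideal gas at 1 atm. In electronic energy the reaction energy is -52.7 kcal/mol, in free energy -33.6 kcal/mol: this step's correction comes to +19.1 kcal/mol. +15.1 kcal/mol is the entropy term by itself: two freely moving molecules have become one, which trades translation and rotation for vibration; zero-point energy and thermal enthalpy make up the other +4.0 kcal/mol of the correction. Class aside, over 22,021 computed steps in which two molecules become one, none larger than 28 non-hydrogen atoms, the median correction is +18.1 kcal/mol, four in five from +16.1 kcal/mol to +19.7 kcal/mol; so a step of no known class is estimated by its electronic reaction energy plus 18.1 kcal/mol, with 2.0 kcal/mol as the margin. That count is mostly of cycloadditions, though, and a whole class of any kind can lie outside its margin, often at about 15 kcal/mol. +18.7 kcal/mol is the median correction of 238 counted steps of this one class; four in five of them lie from +17.7 kcal/mol to +19.7 kcal/mol; this step lies inside that range. For a further step of the class: add 18.7 kcal/mol to its electronic reaction energy to obtain the one in free energy; margin 1.0 kcal/mol (how far that range reaches from its median); such a margin covers the correction alone and says nothing of how accurate either reaction energy is. This step by the coarser rule: -34.6 kcal/mol, against -33.6 kcal/mol from the calculation, a gap of 1.0 kcal/mol, inside that rule's margin of 2.0 kcal/mol. The class's rule on this step: -52.7 kcal/mol plus 18.7 kcal/mol gives -34.0 kcal/mol, 0.4 kcal/mol from the computed -33.6 kcal/mol, inside the class's margin of 1.0 kcal/mol; the nearer estimate is the class's.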